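`C=C[C:4](C(=O)OC)=[N+:3]=[N-:9].c1coc([C:2]#[CH:8])n1`

Two bonds have to be made in this step, C4-C8 and N9-C2, and you can read both off the drawing: `C=C[C:4](C(=O)OC)=[N+:3]=[N-:9].c1coc([C:2]#[CH:8])n1>>C=C[C@:4]1(C(=O)OC)[N:3]=[N:9][C:2](c2ncco2)=[CH:8]1`. Does any bond have to be broken outright? No. C4-N3 drops to a single bond, and the carbon-carbon link between C8 and C2 is drawn triple on the left and double on the right.

Where do these atoms sit? On the left, C4 is the diazo carbon, and it carries a vinyl group and the ester group. N9 is the end nitrogen of the diazo unit. In the alkyne, C8 is the end carbon with its hydrogen, and C2 bears the oxazole ring. And in the product? C4, N3, N9, C2 and C8 make a five-membered ring, and C4 keeps both the vinyl group and the ester group.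

As drawn, from left to right, this step is a 1,3-dipolar cycloaddition of a diazo compound to an alkyne.

The calculation locates the saddle point, with its ring of five reacting atoms, and the minima on both sides at B3LYP-D3(BJ)/def2-SVP. Every other level in this case is a single point on those geometries. That leaves you with two open questions. What does B3LYP-D3(BJ)/6-31G(d) do to the barrier of this step? And what does B3LYP-D3(BJ)/def2-TZVP do to it?

Before any number, you need to know what is being counted: unless something else is named, an energy here is an electronic energy at B3LYP-D3(BJ)/def2-SVP in the gas phase and a barrier is counted from the separated molecules.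

Take the basis sets one after another. Going from B3LYP-D3(BJ)/def2-SVP to B3LYP-D3(BJ)/6-31G(d)//B3LYP-D3(BJ)/def2-SVP, in electronic energy in the gas phase, lowers the barrier, counted from the separated molecules, by 1.6 kcal/mol. And the other one? Going from B3LYP-D3(BJ)/def2-SVP to B3LYP-D3(BJ)/def2-TZVP//B3LYP-D3(BJ)/def2-SVP, in electronic energy in the gas phase, raises the barrier, counted from the separated molecules, by 2.9 kcal/mol.

For the barriers themselves, start from the level of the geometry and keep the same order: one set of structures, the saddle point and the minima on both sides as optimised at B3LYP-D3(BJ)/def2-SVP, gives a barrier in electronic energy above the separated molecules in the gas phase of 14.8 kcal/mol at B3LYP-D3(BJ)/def2-SVP, 13.2 kcal/mol at B3LYP-D3(BJ)/6-31G(d) and 17.7 kcal/mol at B3LYP-D3(BJ)/def2-TZVP.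

Now look at the two ends of the step, each molecule separate and relaxed. You start with a reaction energy of -40.9 kcal/mol between the separate, relaxed molecules of the two sides, in electronic energy at B3LYP-D3(BJ)/def2-SVP in the gas phase. Next comes a reaction energy of -44.6 kcal/mol between the separate, relaxed molecules of the two sides, in electronic energy at B3LYP-D3(BJ)/6-31G(d)//B3LYP-D3(BJ)/def2-SVP in the gas phase. Then you have a reaction energy of -35.4 kcal/mol between the separate, relaxed molecules of the two sides, in electronic energy at B3LYP-D3(BJ)/def2-TZVP//B3LYP-D3(BJ)/def2-SVP in the gas phase. Outside that comparison, ωB97M-V/def2-TZVP, which benchmarks usually find more accurate, gives this step a barrier of 18.2 kcal/mol and a reaction energy of -45.0 kcal/mol on the same geometries.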